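Start with what sits on the reacting atoms. `C[N+:6](=[CH2:8])[N-:5]C(=O)C(F)(F)F.Fc1ccc([C:9]#[CH:3])cc1>>C[N:6]1[CH2:8][C:9](c2ccc(F)cc2)=[CH:3][N:5]1C(=O)C(F)(F)F` On the left, the methylene end C8 carries only hydrogens and is double-bonded to N6, which also bears a methyl group. N5, next to N6, carries the trifluoroacetyl group and the negative charge, while N6 holds the positive one. On the alkyne, C9 bears the para-fluorophenyl ring and C3 bears only its hydrogen. C8-C9 forms and N5-C3 forms, and C8-N6 drops to a single bond. The product is a five-membered ring with one double bond.

The step drawn here, read from left to right, is a 1,3-dipolar cycloaddition of an azomethine imine to an alkyne.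

The forecaster reasoned that the trifluoroacetyl group would draw electron density away from N5. It expected that pull to make the barrier somewhat higher than with an unactivated dipole. The forecaster judged that the alkyne would be fairly unpolarized and that its aryl group would give only slight activation. The forecaster thought that bare electronic energy would read somewhat lower than free energy. For the reaction energy, the forecaster reasoned that trading the triple bond and the carbon-nitrogen double bond for two new single bonds and a ring double bond should release energy. The forecaster assumed that closing the ring would give part of that back. The aryl ring should add a little stabilization through conjugation with the new double bond.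

How high is the climb? Here the level is ωB97M-V/def2-TZVP//B3LYP-D3(BJ)/def2-SVP in the gas phase, energies are told in electronic energy and a barrier is measured from the separated molecules, save where something else is named. The calculation finds a barrier that comes to 11.9 kcal/mol above the separated molecules, in electronic energy at ωB97M-V/def2-TZVP//B3LYP-D3(BJ)/def2-SVP in the gas phase. The blind forecast of 15.0 kcal/mol for the barrier in electronic energy above the separated molecules at ωB97M-V/def2-TZVP//B3LYP-D3(BJ)/def2-SVP in the gas phase came out 3.1 kcal/mol too high.

Now the kinds of energy, one after another, starting from that bare electronic number. With the zero-point term included, the step shows a barrier that comes to 12.6 kcal/mol above the separated molecules, in electronic energy with zero-point energy at ωB97M-V/def2-TZVP//B3LYP-D3(BJ)/def2-SVP in the gas phase. In enthalpy the step has a barrier that comes to 12.4 kcal/mol above the separated molecules, in enthalpy at ωB97M-V/def2-TZVP//B3LYP-D3(BJ)/def2-SVP in the gas phase. Free energy brings a barrier that comes to 24.6 kcal/mol above the separated molecules, in free energy (harmonic, 1 atm) at ωB97M-V/def2-TZVP//B3LYP-D3(BJ)/def2-SVP in the gas phase. Free energy with the low modes after Grimme brings a barrier that comes to 26.2 kcal/mol above the separated molecules, in free energy (low modes after Grimme, 1 atm) at ωB97M-V/def2-TZVP//B3LYP-D3(BJ)/def2-SVP in the gas phase. For dissolved species, the standard state is the reference concentration at which each molecule's free energy is counted, given in moles per litre in place of a gas pressure. On that footing the calculation has a barrier that comes to 22.7 kcal/mol above the separated molecules, in free energy (harmonic, 1 M) at ωB97M-V/def2-TZVP//B3LYP-D3(BJ)/def2-SVP in the gas phase. With the low modes after Grimme, the same footing gives a barrier that comes to 24.3 kcal/mol above the separated molecules, in free energy (low modes after Grimme, 1 M) at ωB97M-V/def2-TZVP//B3LYP-D3(BJ)/def2-SVP in the gas phase.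

Next, keep the geometries as they are and change the method. Level after level on the same structures (the saddle point and the minima on both sides, from B3LYP-D3(BJ)/def2-SVP), the barrier in electronic energy above the separated molecules in the gas phase reads 7.6 kcal/mol at B3LYP-D3(BJ)/def2-SVP, 10.3 kcal/mol at ωB97X-D/def2-SVP, 13.9 kcal/mol at ωB97X-D/def2-TZVP and 11.9 kcal/mol at ωB97M-V/def2-TZVP. From B3LYP-D3(BJ)/def2-SVP to ωB97X-D/def2-SVP//B3LYP-D3(BJ)/def2-SVP the barrier, counted from the separated molecules, rises by 2.7 kcal/mol; both barriers are in electronic energy in the gas phase. From B3LYP-D3(BJ)/def2-SVP to ωB97X-D/def2-TZVP//B3LYP-D3(BJ)/def2-SVP the barrier, counted from the separated molecules, rises by 6.3 kcal/mol; both barriers are in electronic energy in the gas phase.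

Then comes where the step leads. The path ends at a reaction energy of -51.0 kcal/mol between the minima at the two ends of the path, in electronic energy at ωB97M-V/def2-TZVP//B3LYP-D3(BJ)/def2-SVP in the gas phase. Beside it stands a reaction energy of -51.9 kcal/mol between the minima at the two ends of the path, in electronic energy at B3LYP-D3(BJ)/def2-SVP in the gas phase. The separated molecules show a reaction energy of -58.2 kcal/mol between the separate, relaxed molecules of the two sides, in electronic energy at ωB97M-V/def2-TZVP//B3LYP-D3(BJ)/def2-SVP in the gas phase. The blind forecast of -55.0 kcal/mol for the reaction energy in electronic energy between the separate, relaxed molecules of the two sides at ωB97M-V/def2-TZVP//B3LYP-D3(BJ)/def2-SVP in the gas phase came out 3.2 kcal/mol too high.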